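What can be read off the drawings, before any energy is asked for? The methoxymethyl member is `COC/[CH:6]=[CH:5]/[CH:7]=[CH:1]/C.c1coc([CH:8]=[O:9])n1>>COC[C@H:6]1[CH:5]=[CH:7][C@@H:1](C)[C@@H:8](c2ncco2)[O:9]1`, and the chloro member is `C/[CH:1]=[CH:7]/[CH:5]=[CH:6]/Cl.c1coc([CH:8]=[O:9])n1>>C[C@H:1]1[CH:7]=[CH:5][C@@H:6](Cl)[O:9][C@H:8]1c1ncco1`. In both, an oxazole aldehyde meets a diene that carries a methyl group on C1. Two bonds form: C1-C8 from the methyl-bearing diene end to the carbonyl carbon, and C6-O9 from the other diene end to the carbonyl oxygen. C7-C5 rises to a double bond, C1-C7 and C5-C6 drop to single bonds, and C8-O9 drops to a single bond. The one change sits on C6, an atom that gains a bond. The methoxymethyl member has a saturated carbon there, with an ether oxygen one atom out, and the chloro member has chlorine attached directly.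

What should such a change do? The forecaster reasoned that the aldehyde would be the electrophilic partner and that the diene would supply the electrons. Chlorine on C6 should withdraw electrons from the diene, while the methoxymethyl group should act as a mild alkyl donor. The forecaster expected the methoxymethyl diene to have the lower barrier and guessed at the size of the gap.

Unless something else is named, barriers are counted from the separated molecules and given in electronic energy, in the gas phase, at ωB97M-V/def2-TZVP//B3LYP-D3(BJ)/def2-SVP. On the order of the two barriers, the blind forecast that the methoxymethyl member would have the lower barrier holds: the barrier in electronic energy above the separated molecules at ωB97M-V/def2-TZVP//B3LYP-D3(BJ)/def2-SVP in the gas phase for the methoxymethyl member, 17.3 kcal/mol, is lower than that for the chloro member, 21.6 kcal/mol. How wide is the gap? The barrier in electronic energy above the separated molecules at ωB97M-V/def2-TZVP//B3LYP-D3(BJ)/def2-SVP in the gas phase of the methoxymethyl member lies 4.3 kcal/mol below that of the chloro member. The blind forecast of 2.0 kcal/mol for the gap by which the methoxymethyl member would lie below the other, both barriers taken in electronic energy above the separated molecules at ωB97M-V/def2-TZVP//B3LYP-D3(BJ)/def2-SVP in the gas phase, came out 2.3 kcal/mol too small.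

A gap in energy says nothing yet about how each transition state is built, and that has to be known next. In each member the reacting atoms form a ring of six atoms, endo. The change sits on C6. By bond order is meant the Wiberg bond order in the IAO basis, at B3LYP-D3(BJ)/def2-SVP. The bond to ask about is C6-O9, then C1-C8, each by its length and by how far its bond order has moved. The two members are about the same in the C1-C8 distance, the C6-O9 distance, the share of its change in bond order that C1-C8 has made and the share of its change in bond order that C6-O9 has made, all at the transition state. Where on the path does each saddle point stand? The transition state is central in both members.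

Where does each step end? The reaction energy in electronic energy between the separate, relaxed molecules of the two sides at ωB97M-V/def2-TZVP//B3LYP-D3(BJ)/def2-SVP in the gas phase for the chloro member, -29.0 kcal/mol, is lower than that for the methoxymethyl member, -25.5 kcal/mol. One question remains for a sceptic: what do the barriers look like from the geometry calculation itself? The barrier in electronic energy above the separated molecules at B3LYP-D3(BJ)/def2-SVP in the gas phase for the chloro member, 17.5 kcal/mol, is higher than that for the methoxymethyl member, 11.5 kcal/mol.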